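Take a look at the step as drawn: `C[C:4](=O)[O:3]/[CH:9]=[C:8](/c1ccccn1)[C:7](C)=[O:6]>>C[C:4](=O)[O:6]/[C:7](C)=[C:8](/c1ccccn1)[CH:9]=[O:3]`. What sits on the reacting atoms? C4 is the carbonyl carbon of an acetyl group, and on the left it is bound to O3. O3 stands on C9, which carries one hydrogen and is double-bonded to C8. C8 bears the pyridyl ring and C7. C7 carries a methyl group and the carbonyl oxygen O6. On the right, C4 sits on O6. So O6-C4 forms and O3-C4 breaks. C9-O3 rises to a double bond and C7-C8 rises to a double bond. O6-C7 drops to a single bond and C8-C9 drops to a single bond.

The step drawn here, read from left to right, is a 1,5-shift of an acyl group between the two oxygens of an enol ester of a 1,3-dicarbonyl compound.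

What should you forecast from the structures alone? The forecaster pictured one concerted move of the acetyl group, with C4 bound partly to both oxygens. The forecaster reasoned that no charge separation would be required. The forecaster argued that C4 was already electrophilic and flanked by two oxygens, so the bridging geometry should be easy to reach. It thought the step should be thermally accessible with no catalyst. The forecaster reasoned that the product should profit from a more substituted alkene. It expected a cost from trading the methyl ketone for an aldehyde. It concluded that the alkene should narrowly win and that the step should run downhill.

How high is the barrier, then? You need the ground rules now: unless something else is named, an energy here is an electronic energy at ωB97M-V/def2-TZVP on geometries from B3LYP-D3(BJ)/def2-SVP in the gas phase, and a barrier is counted from the reactant at its lowest located minimum. The calculation arrives at a barrier in electronic energy above the reactant at its lowest located minimum at ωB97M-V/def2-TZVP//B3LYP-D3(BJ)/def2-SVP in the gas phase that comes to 16.0 kcal/mol. On that height, the blind forecast of 27.0 kcal/mol for the barrier in electronic energy above the reactant at its lowest located minimum at ωB97M-V/def2-TZVP//B3LYP-D3(BJ)/def2-SVP in the gas phase came out 11.0 kcal/mol too high.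

But which barrier do you mean? Zero-point energy is the vibrational energy a molecule keeps even at the lowest possible temperature. With that term included, you get a barrier in electronic energy with zero-point energy above the reactant at its lowest located minimum at ωB97M-V/def2-TZVP//B3LYP-D3(BJ)/def2-SVP in the gas phase that comes to 15.3 kcal/mol. The next kind of energy brings a barrier in enthalpy above the reactant at its lowest located minimum at ωB97M-V/def2-TZVP//B3LYP-D3(BJ)/def2-SVP in the gas phase that comes to 14.6 kcal/mol. Moving on, you meet a barrier in free energy (harmonic, 1 atm) above the reactant at its lowest located minimum at ωB97M-V/def2-TZVP//B3LYP-D3(BJ)/def2-SVP in the gas phase that comes to 17.9 kcal/mol. Treat the low modes differently and you have a barrier in free energy (low modes after Grimme, 1 atm) above the reactant at its lowest located minimum at ωB97M-V/def2-TZVP//B3LYP-D3(BJ)/def2-SVP in the gas phase that comes to 16.6 kcal/mol. Change the standard state and the two free energies read as a barrier in free energy (harmonic, 1 M) above the reactant at its lowest located minimum at ωB97M-V/def2-TZVP//B3LYP-D3(BJ)/def2-SVP in the gas phase that comes to 17.9 kcal/mol and a barrier in free energy (low modes after Grimme, 1 M) above the reactant at its lowest located minimum at ωB97M-V/def2-TZVP//B3LYP-D3(BJ)/def2-SVP in the gas phase that comes to 16.6 kcal/mol.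

Now keep the geometries and vary the method. With the saddle point and the minima on both sides kept as optimised at B3LYP-D3(BJ)/def2-SVP, the barrier in electronic energy above the reactant at its lowest located minimum in the gas phase comes to 15.4 kcal/mol at B3LYP-D3(BJ)/def2-SVP, 17.6 kcal/mol at ωB97X-D/def2-SVP, 17.2 kcal/mol at ωB97X-D/def2-TZVP and 16.0 kcal/mol at ωB97M-V/def2-TZVP. Set against B3LYP-D3(BJ)/def2-SVP, ωB97X-D/def2-SVP//B3LYP-D3(BJ)/def2-SVP raises the barrier, counted from the reactant at its lowest located minimum, by 2.2 kcal/mol, both in electronic energy in the gas phase. Set against B3LYP-D3(BJ)/def2-SVP, ωB97X-D/def2-TZVP//B3LYP-D3(BJ)/def2-SVP raises the barrier, counted from the reactant at its lowest located minimum, by 1.8 kcal/mol, both in electronic energy in the gas phase.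

What does a continuum solvent do to the barrier? Start with toluene: going from the gas phase to a conductor-like polarizable continuum model of toluene at B3LYP-D3(BJ)/def2-SVP, in electronic energy, moves the barrier, counted from the reactant at its lowest located minimum, by 0.3 kcal/mol, which counts as about the same. Then, going from the gas phase to the SMD (solvation model based on density) continuum model of toluene at B3LYP-D3(BJ)/def2-SVP, in electronic energy, moves the barrier, counted from the reactant at its lowest located minimum, by 0.3 kcal/mol, which counts as about the same. Acetonitrile comes next: going from the gas phase to a conductor-like polarizable continuum model of acetonitrile at B3LYP-D3(BJ)/def2-SVP, in electronic energy, moves the barrier, counted from the reactant at its lowest located minimum, by 0.6 kcal/mol, which counts as about the same. And finally, going from the gas phase to the SMD (solvation model based on density) continuum model of acetonitrile at B3LYP-D3(BJ)/def2-SVP, in electronic energy, moves the barrier, counted from the reactant at its lowest located minimum, by 0.2 kcal/mol, which counts as about the same.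

Where does the step lead? The path closes with a 1.2 kcal/mol reaction energy in electronic energy between the minima at the two ends of the path at ωB97M-V/def2-TZVP//B3LYP-D3(BJ)/def2-SVP in the gas phase. The same path carries a 0.5 kcal/mol reaction energy in electronic energy between the minima at the two ends of the path at B3LYP-D3(BJ)/def2-SVP in the gas phase. The two sides show a 1.7 kcal/mol reaction energy in electronic energy between the separate, relaxed molecules of the two sides at ωB97M-V/def2-TZVP//B3LYP-D3(BJ)/def2-SVP in the gas phase. The blind forecast of -2.0 kcal/mol for the reaction energy in electronic energy between the separate, relaxed molecules of the two sides at ωB97M-V/def2-TZVP//B3LYP-D3(BJ)/def2-SVP in the gas phase came out 3.7 kcal/mol too low.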